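Notes to self on the loss of dinitrogen from `COC(=O)O[C@@H:5](C)[C:9](=O)[CH:7]=[N+:4]=[N-:2]`. Start with what sits where. C9 is a ketone carbonyl carbon. On one side it carries C5, a stereocentre with a methyl group, a hydrogen and the oxygen of a methyl carbonate group. On the other side it carries C7, which holds one hydrogen and the diazo group: N4, drawn with the positive charge, is attached to C7, and N2, drawn with the negative charge, is terminal.

With labels the whole step is `COC(=O)O[C@@H:5](C)[C:9](=O)[CH:7]=[N+:4]=[N-:2]>>COC(=O)O[C@@H:5](C)[CH:7]=[C:9]=O.[N:4]#[N:2]`. The products are the ketene `COC(=O)O[C@@H:5](C)[CH:7]=[C:9]=O` and dinitrogen, `[N:4]#[N:2]`. Reading the two sides against each other: C7-N4 breaks, N4-N2 rises to a triple bond and the two nitrogen atoms leave as one molecule. C5-C9 breaks, and C5-C7 forms, so the stereocentre with its carbonate and methyl groups moves over from the carbonyl carbon to its neighbour. C9-C7 rises to a double bond, which leaves C9 as the middle atom of the ketene, between C7 and its oxygen. The carbonate group itself is drawn the same on both sides.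

All of this is one step with one saddle point, and that saddle point and the minima on both sides were optimised once only. Every other level is a single point on those structures. Convention for everything below: the level is B3LYP-D3(BJ)/def2-SVP in the gas phase and the energies are given in electronic energy, unless something else is named; a barrier is counted from the reactant at its lowest located minimum.

Questions for later use. How high is the barrier at the level of the geometries? What does each of the other three levels make of the same saddle point? What does each level give for the reaction energy? By how much does each barrier differ from the one at the geometries' own level?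

Barriers, one basis set after the other within each family of levels: the barrier in electronic energy above the reactant at its lowest located minimum in the gas phase, always with the saddle point and the minima on both sides as optimised at B3LYP-D3(BJ)/def2-SVP, comes to 44.7 kcal/mol at B3LYP-D3(BJ)/def2-SVP, 39.5 kcal/mol at B3LYP-D3(BJ)/def2-TZVP, 49.7 kcal/mol at PBE0-D3(BJ)/def2-SVP and 44.2 kcal/mol at PBE0-D3(BJ)/def2-TZVP.

Reaction energies next, in the same order. At the geometries' own level the calculation finds a reaction energy of -22.8 kcal/mol in electronic energy between the separate, relaxed molecules of the two sides at B3LYP-D3(BJ)/def2-SVP in the gas phase. The second level has a reaction energy of -29.2 kcal/mol in electronic energy between the separate, relaxed molecules of the two sides at B3LYP-D3(BJ)/def2-TZVP//B3LYP-D3(BJ)/def2-SVP in the gas phase. Third comes a reaction energy of -19.4 kcal/mol in electronic energy between the separate, relaxed molecules of the two sides at PBE0-D3(BJ)/def2-SVP//B3LYP-D3(BJ)/def2-SVP in the gas phase. The fourth yields a reaction energy of -25.3 kcal/mol in electronic energy between the separate, relaxed molecules of the two sides at PBE0-D3(BJ)/def2-TZVP//B3LYP-D3(BJ)/def2-SVP in the gas phase.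

Now the shifts of the barrier, same order again. Set against B3LYP-D3(BJ)/def2-SVP, B3LYP-D3(BJ)/def2-TZVP//B3LYP-D3(BJ)/def2-SVP lowers the barrier, counted from the reactant at its lowest located minimum, by 5.2 kcal/mol, both in electronic energy in the gas phase. Set against B3LYP-D3(BJ)/def2-SVP, PBE0-D3(BJ)/def2-SVP//B3LYP-D3(BJ)/def2-SVP raises the barrier, counted from the reactant at its lowest located minimum, by 5.0 kcal/mol, both in electronic energy in the gas phase. Set against B3LYP-D3(BJ)/def2-SVP, PBE0-D3(BJ)/def2-TZVP//B3LYP-D3(BJ)/def2-SVP moves the barrier, counted from the reactant at its lowest located minimum, by 0.5 kcal/mol, which counts as about the same, both in electronic energy in the gas phase.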